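Start with what sits on the reacting atoms, as drawn in `COC[C:3]1=[CH:9][C:7](=O)[C@@H:4]1Cl>>COC/[C:3]([CH:9]=[C:7]=O)=[CH:4]/Cl`. C4 carries a chlorine and one hydrogen, and it is the stereocentre of the reactant. C3, bonded to C4, carries a methoxymethyl group: C3 is attached to its methylene carbon, which is bonded to the ether oxygen, and that oxygen bears a methyl group. C9, bonded to C3, carries one hydrogen and nothing else. C7 carries the carbonyl oxygen and no other substituent.

The reactant `COCC1=CC(=O)[C@@H]1Cl` holds one ring of four carbons, with a ketone carbonyl and one carbon-carbon double bond in it. Going round the ring in `COC[C:3]1=[CH:9][C:7](=O)[C@@H:4]1Cl`, C3 is double-bonded to C9, C9 is single-bonded to C7, C7 is single-bonded to C4, and C4 is single-bonded to C3. So C4, with its chlorine, stands between the carbonyl carbon C7 and the substituted alkene carbon C3.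

The product `COC/C(C=C=O)=C/Cl` has the same atoms and holds no ring. In `COC/[C:3]([CH:9]=[C:7]=O)=[CH:4]/Cl` the carbon chain runs from C4 through C3 and C9 to C7, and the carbonyl oxygen ends it. C4 still has its chlorine and its hydrogen, C3 still has the methoxymethyl group, and C9 still has its hydrogen. C9, C7 and the oxygen now make up the ketene unit, and C3 and C4 make up the vinyl part, which is attached to that unit at C9.

The step drawn here, read from left to right, is an electrocyclic ring opening of a cyclobutenone to a vinylketene.

Now the bonds, one at a time. C7-C4 breaks, and this is the single bond that joins the carbonyl carbon to the chlorine-bearing carbon. No new connection between two atoms appears in this step, and the other three changes are changes of order along the same carbon skeleton. C7-C9 rises to a double bond. C3-C4 rises to a double bond. C9-C3 drops to a single bond. The carbon-oxygen bond at C7 is drawn as a double bond on both sides, and the methoxymethyl group and the chlorine are drawn unchanged on both sides. The bond to watch along the path is C7-C4, the one link that is cut between the carbonyl carbon and the carbon bearing chlorine.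

How far a bond has come means the share that it has made of its change in Wiberg bond order between the path's two ends; energies are electronic, at B3LYP-D3(BJ)/def2-SVP, in the gas phase, counted from the minimum at the reactant end of the path. 31.5 kcal/mol up to the saddle point, -6.8 kcal/mol from end to end of the path. The saddle point has C7-C4 at 2.15 Å (bond order 0.39). At the saddle point the breaking bond has come 60% of its way; its class, 632 steps computed alike, has a median of 59%, with eight of ten from 56% to 63%: this step lies inside that span. Up to a reaction energy of -1.5 kcal/mol, their median, these steps make up the half with the lower reaction energies, with saddle points at a median of 58%; the other half at 60%: in this class the bonds have come less far at the saddle points of the steps with the lower reaction energies; this step is of the half with the lower reaction energies. The 87 classes computed alike, cut in three by their median reaction energies: in the most downhill third (-107.9 kcal/mol to -31.5 kcal/mol) the classes' saddle points lie at a median of 27%, in the middle third at 39%, in the third at the uphill end (-9.5 kcal/mol to +39.7 kcal/mol) at 51%; this step's class, at -1.5 kcal/mol, is of the last third; for related steps textbooks know this direction, the more downhill the earlier the saddle point, as the Hammond postulate. Within 4 points of the median of this step's class: there lie eight of ten or more of its steps, and so much a next step of the class has to allow for; less far the lower that next step's reaction energy.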